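The propyl member is drawn as `CCC[CH2:6][CH2:5][O:2][C:9](SC)=[S:4]>>CCC[CH:6]=[CH2:5].CS[C:9](=[O:2])[SH:4]`, and the cyanomethyl member as `CS[C:9](=[S:4])[O:2][CH2:5][CH2:6]CC#N>>CS[C:9]([SH:4])=[O:2].N#CC[CH:6]=[CH2:5]`. The pair shown is made of two reactions of a single class: from left to right as drawn, a Chugaev elimination each time.

Both reactions share one frame: a single molecule on the left-hand side, two molecules on the right-hand side, and the same six named atoms at the reacting centre. On the left-hand side, C9 carries a methylthio group, a double bond to S4 and a single bond to O2. O2 is joined to the methylene carbon C5, and C5 to C6, which bears H6. On the right-hand side stand an alkene, with its double bond between C5 and C6, and a small molecule in which C9 carries the methylthio group, a double bond to O2 and the sulfur S4, now bonded to the former H6. The new bond is H6-S4; C5-O2 and H6-C6 are gone. C6-C5 rises to a double bond, O2-C9 rises to a double bond, and C9-S4 drops to a single bond. The one changed group stands on C6: a propyl group in the propyl member, a cyanomethyl group in the cyanomethyl member. On the left-hand side it sits on the carbon bearing H6, and on the right-hand side on that same carbon as one end of the alkene double bond. In the cyanomethyl member, the cyano group is separated from C6 by the methylene carbon of that group.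

Lower means further towards the negative; at 1.0 kcal/mol or less apart, two reaction energies are too close to call; the reaction energies compared are electronic ones, from the single level B3LYP-D3(BJ)/def2-SVP; structures are not part of the comparison: reactants and products are the gas-phase ones in both media; right-hand side less left-hand side, taken between the separate, relaxed molecules of the two sides: that is either member's reaction energy. The propyl member has a reaction energy of 14.7 kcal/mol in the gas phase, the cyanomethyl member one of 16.0 kcal/mol, so that the propyl member lies 1.3 kcal/mol lower. In a conductor-like polarizable continuum model of toluene, 14.2 kcal/mol is computed as the reaction energy of the propyl member, 15.6 kcal/mol as that of the cyanomethyl member: a difference of 1.4 kcal/mol, and the propyl member lies lower. On paper, the cyanomethyl member's reaction forwards and the propyl member's backwards add up to an exchange, whose energy is the cyanomethyl member's reaction energy less the propyl member's. The propyl member's reaction energy shifts by -0.5 kcal/mol between the gas phase and the conductor-like model of toluene; the cyanomethyl member's shifts by -0.4 kcal/mol; the difference reads +1.3 kcal/mol in the gas phase and +1.4 kcal/mol in the conductor-like model of toluene and so changes by 0.1 kcal/mol. For this class the count runs over 75 pairs, which draw on 92 reactions: a reaction energy shifts by 0.6 kcal/mol in the median, a difference by 0.2 kcal/mol (sizes only); eight in ten differences change by 0.5 kcal/mol at most; ranking is possible in the gas phase for 61 pairs: in the conductor-like model of toluene the ranking comes out the same in 60, opposite in none, too close to call in 1; this pair is part of that count. Given a further pair from this class, the difference in the gas phase serves as the estimate in the conductor-like model of toluene, to within 0.5 kcal/mol eight times out of ten; of the 61 ranked pairs the ranking survives in 60; single reaction energies are shifted at least twice as much, 0.6 kcal/mol against 0.2 kcal/mol in the median; the counts compare one setting with the other and give no verdict on the continuum model. This pair's own difference changes by 0.1 kcal/mol between the two settings, within the rule's 0.5 kcal/mol; in the gas phase as in the conductor-like model of toluene, the lower reaction energy belongs to the propyl member.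

How often such an estimate holds was counted on some computed cases of the class; for further cases it may hold less often.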